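`c1ccc([C:4]([CH:1]=[C:3]=[O:9])=[O:5])cc1.Cl[C:10]#[CH:8]>>Cl[c:10]1[o:5][c:4](-c2ccccc2)[cH:1][c:3](=[O:9])[cH:8]1`

`Cl[C:4]([CH:1]=[C:3]=[O:9])=[O:5].Cl[C:10]#[CH:8]>>Cl[c:4]1[cH:1][c:3](=[O:9])[cH:8][c:10](Cl)[o:5]1`

The pair shown is made of two reactions of a single class: from left to right as drawn, a [4+2] cycloaddition of an alpha-oxoketene with an alkyne to a 4H-pyran-4-one each time.

The phenyl member and the chloro member share the same alkyne, with hydrogen on C8 and chlorine on C10. They also share the chain O9, C3, C1, C4, O5 of the alpha-oxoketene, in which C3 is double-bonded to O9 and to C1, and C4 is double-bonded to O5. The left-hand side of each reaction consists of these two separate molecules. The right-hand side is a single molecule with a six-membered ring. That ring runs through O5, C4, C1, C3, C8 and C10, with O9 outside it on C3. The right-hand side has two new bonds, O5-C10 and C3-C8. No connection between atoms is gone, but O5-C4 drops to a single bond, C1-C3 drops to a single bond, C10-C8 passes from triple to double, and C4-C1 rises to a double bond. The one group that is changed stands on C4: a phenyl ring in the phenyl member, a chlorine atom in the chloro member. On the left-hand side it sits on the carbonyl carbon, on the right-hand side on the ring carbon between O5 and C1. On each side it therefore sits on an atom whose bonds change, next to O5, one end of the new O5-C10 bond.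

Right-hand side less left-hand side, taken between the separate, relaxed molecules of the two sides: that is either member's reaction energy; two reaction energies within 1.0 kcal/mol of each other are too close to call; otherwise the more negative one is named as the lower; reactants and products keep the structures optimised at B3LYP-D3(BJ)/def2-SVP, at whichever level their energy is computed; neither the kind of energy nor the medium changes: each number is an electronic reaction energy in the gas phase. The phenyl member has a reaction energy of -67.9 kcal/mol at B3LYP-D3(BJ)/def2-SVP, the chloro member one of -54.4 kcal/mol; the two differ by 13.5 kcal/mol, with the phenyl member the lower. The phenyl member's reaction energy at B3LYP-D3(BJ)/def2-TZVP amounts to -60.9 kcal/mol, the chloro member's to -48.2 kcal/mol: a difference of 12.7 kcal/mol, and the phenyl member lies lower. The difference, the chloro member's reaction energy less the phenyl member's, is what a formal exchange would cost or give: the chloro member's reaction forwards together with the phenyl member's backwards. On going from B3LYP-D3(BJ)/def2-SVP to B3LYP-D3(BJ)/def2-TZVP the reaction energy of the phenyl member shifts by +7.0 kcal/mol, the one of the chloro member by +6.2 kcal/mol; the difference was +13.5 kcal/mol and becomes +12.7 kcal/mol: a change of 0.8 kcal/mol. In this class, where 333 pairs of 229 reactions are counted, the median shift of a reaction energy is 7.8 kcal/mol in size, the median change of a difference 0.3 kcal/mol; eight in ten differences change by 0.7 kcal/mol or less; a lower member is named at B3LYP-D3(BJ)/def2-SVP in 217 pairs; at B3LYP-D3(BJ)/def2-TZVP that member stays lower in 210, gives way in none, and the call is too close in 7; this pair was itself counted. In the case of one more pair from this class, the difference at B3LYP-D3(BJ)/def2-TZVP can be put equal to the one at B3LYP-D3(BJ)/def2-SVP, a rule that is off by 0.7 kcal/mol or less eight times out of ten; in 210 of the 217 ranked pairs the lower member stays the same; the 0.3 kcal/mol of a difference compares with 7.8 kcal/mol for a reaction energy on its own: at least double; the 0.7 kcal/mol reflects how the differences scatter, not how accurate either level is. Carried over unchanged, this pair's difference would be off by 0.8 kcal/mol, outside the 0.7 kcal/mol allowed; at B3LYP-D3(BJ)/def2-SVP as at B3LYP-D3(BJ)/def2-TZVP, the lower reaction energy belongs to the phenyl member.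

How often such an estimate holds was counted on some computed cases of the class; for further cases it may hold less often.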